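Which bonds have to break in `COC(OC)[C@@:9]1(C)[CH2:3][N:2](C)[C:1]1=O>>COC(OC)[C:9](C)=[CH2:3].C[N:2]=[C:1]=O`, and how high is the barrier of that step?

The bonds to break are C9-C1 and C3-N2. As drawn, from left to right, this step is a [2+2] cycloreversion of a beta-lactam to an alkene and an isocyanate. The reactant is a lactam with a four-membered ring, joined in the order C1, N2, C3, C9 and back to C1. C1 is the carbonyl carbon, with its double bond to oxygen. N2 is the ring nitrogen and bears a methyl group. C3 is a methylene carbon between N2 and C9. C9 is a quaternary carbon and a stereocentre: beyond its two ring bonds it bears a methyl group and a carbon with two methoxy groups and one hydrogen. The two bonds that break share no atom, and their loss leaves two fragments of the ring: C9 with C3, and N2 with C1. C9-C3 rises to a double bond, and in the new alkene C3 is a methylene end. N2-C1 rises to a double bond, and in the new isocyanate C1 bears double bonds to N2 and to oxygen.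

The two barriers are taken from the reactant at its lowest located minimum; one level serves throughout, B3LYP-D3(BJ)/def2-SVP in the gas phase, for geometries and harmonic frequencies too; in this class one molecule passes through the saddle point. Zero-point energy is what a molecule's vibrations keep at absolute zero; a barrier takes in its change from starting point to saddle point. The correction of -3.2 kcal/mol carries this step's electronic barrier, 57.2 kcal/mol, to the barrier with zero-point energy, 54.0 kcal/mol. The median of the corrections over 46 counted steps of this class is -3.3 kcal/mol; between -3.5 kcal/mol and -2.5 kcal/mol lie four of five; the step told here lies inside that range. Taking 3.3 kcal/mol off the electronic barrier of each of these steps gave the one with zero-point energy to within 0.8 kcal/mol in at least four cases in five: the margin to keep. Tried on this step: 57.2 kcal/mol with 3.3 kcal/mol taken off comes to 53.9 kcal/mol; the calculation gives 54.0 kcal/mol: 0.1 kcal/mol off, inside the margin.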